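I look at the groups first, in `[N-:3]=[N+:8]=[O:9].COC(=O)c1ccc([C:1]#[C:5]C)cc1>>COC(=O)c1ccc(-[c:1]2[o:9][n:8][n:3][c:5]2C)cc1`. C1 carries a benzene ring with a methyl ester para to it. C5 carries a methyl group. N3 and O9 are the two ends of a three-atom chain, with N8 between them. Two bonds must form: O9-C1 and N3-C5. A ring of five atoms closes: C1, O9, N8, N3 and C5. Good, I have the connectivity.

As drawn, from left to right, this step is a 1,3-dipolar cycloaddition of nitrous oxide to an alkyne.

What would one expect from the structures alone? The forecaster reasoned that this dipole would be a sluggish one. It reasoned that the dipole's pi system would be strongly held and its frontier orbitals poorly matched with the alkyne. The forecaster expected the bending of the linear unit to be the main cost. The forecaster thought that conjugation with the aryl ring should lower the barrier slightly.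

Now the overall energy. The forecaster reasoned that two sigma bonds replacing two pi bonds should release a lot of energy. It argued that the dipole would give up a very strong set of bonds. The forecaster judged that the weak nitrogen-oxygen single bond of the product would temper the gain. It thought that the ring would gain only slight stabilization and that aryl conjugation would help a little. The forecaster expected a clearly downhill step of tempered size.

I fix my convention now: unless something else is named, barriers are counted from the separated molecules and given in electronic energy, in the gas phase, at ωB97M-V/def2-TZVP//B3LYP-D3(BJ)/def2-SVP. The calculation gives a barrier of 30.2 kcal/mol in electronic energy above the separated molecules at ωB97M-V/def2-TZVP//B3LYP-D3(BJ)/def2-SVP in the gas phase. The blind forecast of 27.0 kcal/mol for the barrier in electronic energy above the separated molecules at ωB97M-V/def2-TZVP//B3LYP-D3(BJ)/def2-SVP in the gas phase turned out 3.2 kcal/mol too low.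

That is my reference, and I go up the ladder from it. Zero-point energy is the first rung, with a barrier of 30.8 kcal/mol in electronic energy with zero-point energy above the separated molecules at ωB97M-V/def2-TZVP//B3LYP-D3(BJ)/def2-SVP in the gas phase. Enthalpy is the second, and I write down a barrier of 30.1 kcal/mol in enthalpy above the separated molecules at ωB97M-V/def2-TZVP//B3LYP-D3(BJ)/def2-SVP in the gas phase.

Next comes the quantity I care about for a rate. The free energy of activation is the gap in Gibbs free energy between the saddle point and the separated molecules. I take the harmonic treatment at one standard state and note a barrier of 42.0 kcal/mol in free energy (harmonic, 1 atm) above the separated molecules at ωB97M-V/def2-TZVP//B3LYP-D3(BJ)/def2-SVP in the gas phase. The barrier, counted from the separated molecules, rises by 11.8 kcal/mol when free energy (harmonic, 1 atm) takes the place of electronic energy at B3LYP-D3(BJ)/def2-SVP in the gas phase.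

Now the low modes. Their treatment after Grimme leaves me with a barrier of 42.1 kcal/mol in free energy (low modes after Grimme, 1 atm) above the separated molecules at ωB97M-V/def2-TZVP//B3LYP-D3(BJ)/def2-SVP in the gas phase.

The standard state is the last switch. Back with harmonic modes, I note a barrier of 40.1 kcal/mol in free energy (harmonic, 1 M) above the separated molecules at ωB97M-V/def2-TZVP//B3LYP-D3(BJ)/def2-SVP in the gas phase. With the low modes after Grimme, I note a barrier of 40.2 kcal/mol in free energy (low modes after Grimme, 1 M) above the separated molecules at ωB97M-V/def2-TZVP//B3LYP-D3(BJ)/def2-SVP in the gas phase.

I turn to where the step leads. The path ends with a reaction energy that comes to -41.7 kcal/mol in electronic energy between the minima at the two ends of the path at ωB97M-V/def2-TZVP//B3LYP-D3(BJ)/def2-SVP in the gas phase. The geometry's own method shows a reaction energy that comes to -39.2 kcal/mol in electronic energy between the minima at the two ends of the path at B3LYP-D3(BJ)/def2-SVP in the gas phase. The separated molecules give a reaction energy that comes to -44.3 kcal/mol in electronic energy between the separate, relaxed molecules of the two sides at ωB97M-V/def2-TZVP//B3LYP-D3(BJ)/def2-SVP in the gas phase. The blind forecast of -24.0 kcal/mol for the reaction energy in electronic energy between the separate, relaxed molecules of the two sides at ωB97M-V/def2-TZVP//B3LYP-D3(BJ)/def2-SVP in the gas phase turned out 20.3 kcal/mol too high.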